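`C[C:8](=[CH2:5])[C:6](F)=[CH2:3].C1CC1[CH:2]=[O:4]`

Let us put the bonds on the board. C5-C2 forms and C3-O4 forms; those are the two new bonds. Within `C[C:8](=[CH2:5])[C:6](F)=[CH2:3]`, C5-C8 drops to a single bond and C6-C3 drops to a single bond, while C8-C6 rises to a double bond. In the aldehyde `C1CC1[CH:2]=[O:4]`, C2-O4 drops to a single bond. What we draw on the right is `C[C:8]1=[C:6](F)[CH2:3][O:4][C@H:2](C2CC2)[CH2:5]1`, with the cyclopropyl group on C2, the fluorine on C6 and the methyl group on C8. At the saddle point the reacting atoms form a ring of six atoms, and the arrangement is exo. The geometries, saddle point and minima on both sides, come from B3LYP-D3(BJ)/def2-SVP in the gas phase; every other level we write down is a single point on those structures.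

How high is the climb, and how does the number differ when we change the level? Before any energy goes on the board, our convention: energies are given in electronic energy at B3LYP-D3(BJ)/def2-SVP in the gas phase, unless something else is named, and a barrier is counted from the separated molecules.

We start with the shifts, and with the dispersion term, where at B3LYP-D3(BJ)/def2-SVP, in electronic energy, the D3(BJ) dispersion term lowers the barrier, counted from the separated molecules, by 6.6 kcal/mol. Next we keep the same basis set and the dispersion term and change the functional: going from B3LYP-D3(BJ)/def2-SVP to PBE0-D3(BJ)/def2-SVP//B3LYP-D3(BJ)/def2-SVP, in electronic energy in the gas phase, lowers the barrier, counted from the separated molecules, by 2.2 kcal/mol. Then comes the other family of levels. Here going from B3LYP-D3(BJ)/def2-SVP to M06-2X/6-311+G(d,p)//B3LYP-D3(BJ)/def2-SVP, in electronic energy in the gas phase, raises the barrier, counted from the separated molecules, by 4.6 kcal/mol. With the other basis set, going from B3LYP-D3(BJ)/def2-SVP to M06-2X/def2-TZVP//B3LYP-D3(BJ)/def2-SVP, in electronic energy in the gas phase, raises the barrier, counted from the separated molecules, by 5.7 kcal/mol. For the remaining level on our list, going from B3LYP-D3(BJ)/def2-SVP to ωB97M-V/def2-TZVP//B3LYP-D3(BJ)/def2-SVP, in electronic energy in the gas phase, raises the barrier, counted from the separated molecules, by 5.0 kcal/mol.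

Now the barriers themselves, one line for each level. The geometry's own level gives a 26.9 kcal/mol barrier in electronic energy above the separated molecules at B3LYP-D3(BJ)/def2-SVP in the gas phase. Leaving out the dispersion term, we write a 33.6 kcal/mol barrier in electronic energy above the separated molecules at B3LYP/def2-SVP//B3LYP-D3(BJ)/def2-SVP in the gas phase. Under it stands a 24.8 kcal/mol barrier in electronic energy above the separated molecules at PBE0-D3(BJ)/def2-SVP//B3LYP-D3(BJ)/def2-SVP in the gas phase. The next entry is a 31.5 kcal/mol barrier in electronic energy above the separated molecules at M06-2X/6-311+G(d,p)//B3LYP-D3(BJ)/def2-SVP in the gas phase. Beside it we put a 32.6 kcal/mol barrier in electronic energy above the separated molecules at M06-2X/def2-TZVP//B3LYP-D3(BJ)/def2-SVP in the gas phase. The column closes with a 32.0 kcal/mol barrier in electronic energy above the separated molecules at ωB97M-V/def2-TZVP//B3LYP-D3(BJ)/def2-SVP in the gas phase.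

And what does the ring closure give back? For the geometry's own level we note a reaction energy of -22.8 kcal/mol in electronic energy between the separate, relaxed molecules of the two sides at B3LYP-D3(BJ)/def2-SVP in the gas phase. The single point on our closing line has a reaction energy of -23.6 kcal/mol in electronic energy between the separate, relaxed molecules of the two sides at ωB97M-V/def2-TZVP//B3LYP-D3(BJ)/def2-SVP in the gas phase.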